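Bonds to make and break in `[CH3:1][OH:4].C[C:9](C)=[N:3]C1CCCC1>>[CH2:1]=[O:4].C[CH:9](C)[NH:3]C1CCCC1`: H1-C9 and H4-N3 form, H1-C1 and O4-H4 break. As drawn, from left to right, this step is an uncatalysed transfer of two hydrogens from an alcohol to an imine.

Left side, molecule by molecule. Methanol, `[CH3:1][OH:4]`, has three hydrogens on C1, H1 among them, and C1 is joined to O4, which carries H4. Its partner is the imine `C[C:9](C)=[N:3]C1CCCC1`: C9 carries two methyl groups and is double-bonded to N3, and N3 carries a cyclopentyl group. Neither C9 nor N3 has a hydrogen on this side. Right side: formaldehyde, `[CH2:1]=[O:4]`, keeps two hydrogens on C1, and O4 has none. C1-O4 rises to a double bond. The other product is the amine `C[CH:9](C)[NH:3]C1CCCC1`, where C9-N3 drops to a single bond. C9 there has the former H1 beside its two methyl groups, and N3 has the former H4 beside its cyclopentyl group. Worth keeping straight which hydrogen goes where: H1 passes from carbon to carbon, C1 to C9, while H4 passes from oxygen to nitrogen, O4 to N3. The two hydrogens start on neighbouring atoms and end on neighbouring atoms. All four molecules are neutral as drawn, with no formal charge on any atom.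

The geometries come from B3LYP-D3(BJ)/def2-SVP and stay the same at both levels; each reaction energy is taken between the separate, relaxed molecules of the two sides; electronic energies in the gas phase are used throughout. For this step the calculation gives a reaction energy of 0.8 kcal/mol at B3LYP-D3(BJ)/def2-SVP and of 3.4 kcal/mol at B3LYP-D3(BJ)/def2-TZVP, a shift of +2.6 kcal/mol. Within the class, over 168 counted steps, the same change of level shifts the reaction energy by +2.1 kcal/mol in the median, by +1.2 kcal/mol to +3.2 kcal/mol in eight of ten; among those counted, this step lies inside that span. Given a further step of the class, the estimate of the reaction energy at B3LYP-D3(BJ)/def2-TZVP is the value at B3LYP-D3(BJ)/def2-SVP plus 2.1 kcal/mol, usually to within 1.1 kcal/mol (how far the span above reaches from its median); the margin is on the shift between the two levels alone, not on how accurate either level is. Applied to this step, the rule turns 0.8 kcal/mol into 2.9 kcal/mol (plus 2.1 kcal/mol), where B3LYP-D3(BJ)/def2-TZVP gives 3.4 kcal/mol; the difference, 0.5 kcal/mol, is inside the margin.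

How often such an estimate holds was counted on some computed cases of the class; for further cases it may hold less often.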